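A: Start with the drawing, `C[NH:6][C:9](=[O:8])[C@H:1](N)[CH:3]=O`. C1 is the stereocentre and carries an amino group. On one side it holds the formyl carbon C3, on the other the amide carbonyl C9 with its oxygen O8. N6 is the amide nitrogen, with a methyl group and one hydrogen.

B: And the products?

A: `N[CH:1]=[C:9]=[O:8]` and `C[NH:6][CH:3]=O`. The formyl group ends up on nitrogen. So N6-C3 forms, C1-C3 breaks, and N6-C9 breaks. C1-C9 rises to a double bond.

B: N6, C9, C1 and C3 are joined in a row, so the new bond closes a ring of four atoms at the transition state. What would one expect from that?

A: The forecaster reasoned that a ring of four reacting atoms would be tight. It reasoned that the amide would have to give up its conjugation as N6 turns toward C3. It thought that the aminoketene would be a costly product, so that the barrier should be large.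

B: And the sequence?

A: The forecaster pictured the nitrogen attacking the aldehyde carbon as the leading motion. It expected N6-C3 to form while C3 still held C1, and it expected the two cleavages to come afterwards. The forecaster concluded that the path would divide into a forming stage and a cleavage stage over a single saddle. It guessed that the saddle would sit midway between reactant and products.

B: Then let us walk the path. Conventions, please.

A: On the energies, what follows is electronic energy at B3LYP-D3(BJ)/def2-SVP in the gas phase wherever nothing else is named, with each barrier counted from the minimum at the reactant end of the path. On the bonding, the bond orders are of Wiberg's kind, in the IAO basis and the charges are IAO charges.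

B: Take a point on the way up and look at the three bonds around the ring.

A: There the calculation gives this state of the molecule: 26% into the stretch of the path in which the bonds change, the electronic energy at B3LYP-D3(BJ)/def2-SVP in the gas phase stands at 40.6 kcal/mol above the minimum at the reactant end of the path; N6-C3 is 1.97 Å long (bond order 0.31), C1-C3 is 1.83 Å long (0.71), N6-C9 is 1.45 Å long (0.96).

B: Where is the top?

A: By the calculation, the transition state comes at 44% of the stretch of the path in which the bonds change. The climb comes out as a barrier of 52.0 kcal/mol in electronic energy above the minimum at the reactant end of the path at B3LYP-D3(BJ)/def2-SVP in the gas phase. Beside it the calculation gives a barrier of 54.0 kcal/mol in electronic energy above the minimum at the reactant end of the path at ωB97M-V/def2-TZVP//B3LYP-D3(BJ)/def2-SVP in the gas phase.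

B: How did the estimate of the height come out?

A: On the height: the blind forecast of 55.0 kcal/mol for the barrier in electronic energy above the minimum at the reactant end of the path at B3LYP-D3(BJ)/def2-SVP in the gas phase came out 3.0 kcal/mol too high.

B: And the place of the saddle?

A: On that, the blind forecast that the transition state would be central holds: judged by how far the bond changes have come, the transition state is central.

B: Now the question of what moves when. What does each bond show on its own?

A: For the new bond, N6-C3 reaches half of its change at 43% of the stretch of the path in which the bonds change. For the formyl carbon's old bond, C1-C3 reaches half of its change at 39% of that stretch. For the amide bond, N6-C9 reaches half of its change at 59% of that stretch.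

B: What does that leave of the sequence?

A: On the sequence: the blind forecast that N6-C3 would change before C1-C3 along the path stays open: the calculation does not settle it.

B: And the division of the path?

A: On the shape of the path: the forecast that the path would run in two stages does not hold: along the path the bonds change in one stage.

B: Then the product end. What is there to look at?

A: The distance between the two fragments, and what remains between N6 and C9. At the close the calculation gives: 100% into the stretch of the path in which the bonds change, the electronic energy at B3LYP-D3(BJ)/def2-SVP in the gas phase stands at 28.6 kcal/mol above the minimum at the reactant end of the path; N6-C3 is 1.38 Å long (bond order 1.17), C1-C3 is 3.02 Å long (0.00), N6-C9 is 2.40 Å long (0.10).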